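Right, everyone, eyes on the step: `COC(=O)[C:4]#[N+:1][N-:8]C.C/[CH:7]=[CH:2]\OC(F)(F)F>>COC(=O)[C:4]1=[N:1][N:8](C)[C@H:7](C)[C@@H:2]1OC(F)(F)F`. What can you read off before any calculation? Start on the left-hand molecule. C4 carries the ester group and is drawn with a triple bond to N1, which bears the positive charge. N8 bears the negative charge and a methyl group. Now the other molecule. C2 and C7 are joined by a double bond; C7 carries a methyl group, and C2 carries the oxygen of the trifluoromethoxy group.

The step drawn here, read from left to right, is a 1,3-dipolar cycloaddition of a nitrile imine to an alkene.

Which bonds must change? Two bonds form, C4-C2 and N8-C7, so a ring closes. C2-C7 drops to a single bond. C4-N1, drawn triple on the left, stands double in the product. You can get all of this from the drawing, and it costs you nothing.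

At the saddle point the reacting atoms form a ring of five atoms. That structure and the minima on both sides were optimised at B3LYP-D3(BJ)/def2-SVP. The two other levels in this case, B3LYP/def2-SVP and B3LYP-D3(BJ)/6-31G(d), are single points on those structures. So here are your questions. How high is the barrier at each level? How far does each of the other two levels stand from the geometry's own?

What follows is electronic energy at B3LYP-D3(BJ)/def2-SVP in the gas phase, with each barrier counted from the separated molecules, wherever nothing else is named.

Take the shifts now, one level at a time. What happens when the name of the level changes and the basis set stays? Going from B3LYP-D3(BJ)/def2-SVP to B3LYP/def2-SVP//B3LYP-D3(BJ)/def2-SVP, in electronic energy in the gas phase, raises the barrier, counted from the separated molecules, by 8.5 kcal/mol. And when the basis set in the name changes? Going from B3LYP-D3(BJ)/def2-SVP to B3LYP-D3(BJ)/6-31G(d)//B3LYP-D3(BJ)/def2-SVP, in electronic energy in the gas phase, moves the barrier, counted from the separated molecules, by 0.4 kcal/mol: the two values count as about the same.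

What about the barriers themselves? One set of structures, the saddle point and the minima on both sides as optimised at B3LYP-D3(BJ)/def2-SVP, gives a barrier in electronic energy above the separated molecules in the gas phase of 3.5 kcal/mol at B3LYP-D3(BJ)/def2-SVP, 12.0 kcal/mol at B3LYP/def2-SVP and 3.1 kcal/mol at B3LYP-D3(BJ)/6-31G(d).

Now turn from the saddle point to the two ends of the step, and take the levels in the same order. For the geometry's own level, the calculation arrives at a -67.6 kcal/mol reaction energy in electronic energy between the separate, relaxed molecules of the two sides at B3LYP-D3(BJ)/def2-SVP in the gas phase. Next on your list comes a -58.6 kcal/mol reaction energy in electronic energy between the separate, relaxed molecules of the two sides at B3LYP/def2-SVP//B3LYP-D3(BJ)/def2-SVP in the gas phase. The remaining entry is a -67.9 kcal/mol reaction energy in electronic energy between the separate, relaxed molecules of the two sides at B3LYP-D3(BJ)/6-31G(d)//B3LYP-D3(BJ)/def2-SVP in the gas phase.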